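Which bonds change in the reaction `C1CO[B:5]([CH2:6][CH:3]=[CH2:4])O1.C=C[CH:7]=[O:8]>>C=C[C@@H:7]([CH2:4][CH:3]=[CH2:6])[O:8][B:5]1OCCO1`, and how high is the barrier of this step? As drawn, from left to right, this step is an allylboration of an aldehyde.

In `[CH2:4]=[CH:3][CH2:6][B:5]1OCCO1`, the boron B5 bears three groups as drawn: two ring oxygens and the methylene carbon C6. The two oxygens are joined through two methylene carbons, and with the boron they close a ring of five atoms. C6 is bonded to C3, and C3 carries a double bond to the terminal methylene C4, so the chain on boron is an allyl group with C4 as its open end. In `C=C[CH:7]=[O:8]`, C7 is the aldehyde carbon: it bears one hydrogen, a vinyl group and the double bond to O8. That vinyl group is drawn unchanged on both sides of the reaction.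

Two bonds form: C4-C7 joins the open end of the allyl group to the aldehyde carbon, and B5-O8 joins the boron to the aldehyde oxygen. One bond breaks, C6-B5. Three further bonds change order in the same step: C3-C6 rises to a double bond, while C4-C3 and O8-C7 each drop to a single bond. At the saddle point, B5, C6, C3, C4, C7 and O8 form a ring of six reacting atoms, and its shape is a chair.

In the product `[CH2:6]=[CH:3][CH2:4][C@H:7](C=C)[O:8][B:5]1OCCO1`, C7 now bears hydrogen, the vinyl group, O8 and the methylene C4, and it is a stereocentre as drawn. C6 is now the terminal methylene of the allyl group, and B5 bears three oxygens.

The geometries come from B3LYP-D3(BJ)/def2-SVP; the barriers, electronic energies in the gas phase, count from the complex of the two partners. At B3LYP-D3(BJ)/def2-SVP the saddle point lies 0.9 kcal/mol below the separated molecules and above the complex to which they first bind, 9.3 kcal/mol below them: the barriers here count from that complex. One caution: in a basis of this size each partner borrows the other's basis functions once the two are close, which lowers the complex and the transition state by a few kcal/mol against the separated molecules (basis-set superposition). This step's barrier is 8.4 kcal/mol at B3LYP-D3(BJ)/def2-SVP and 11.2 kcal/mol at B3LYP-D3(BJ)/def2-TZVP: it moves by +2.8 kcal/mol. Eight of ten of the 112 steps of its class computed alike show a move between +2.5 kcal/mol and +3.6 kcal/mol, with a median of +3.2 kcal/mol: this step lies inside that span. A next step of this class computed alike: its barrier at B3LYP-D3(BJ)/def2-SVP plus the class's median, give or take 0.7 kcal/mol, is what to expect at B3LYP-D3(BJ)/def2-TZVP: it held in eight of ten or more of these steps. For this step the sum is 11.6 kcal/mol and the barrier at B3LYP-D3(BJ)/def2-TZVP 11.2 kcal/mol: 0.4 kcal/mol apart, within the allowance; without the median added the miss is 2.8 kcal/mol; this step is one of the 112 steps counted.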